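Which groups sit on the reacting atoms? In `COC(=O)[C:4](C#N)=[N+:3]=[N-:6]`, C4 bears a methyl ester group and a cyano group and is joined by a double bond to N3, which carries a formal positive charge; N6, at the end of the chain, carries a formal negative charge. In `N#C[C:7]#[CH:1]`, C7 bears a cyano group and C1 a hydrogen, with a triple bond between these two carbons.

What stands on the product side? It is one molecule, `COC(=O)[C@@:4]1(C#N)[N:3]=[N:6][CH:1]=[C:7]1C#N`, with a ring of five atoms: C4, N3, N6, C1 and C7.

As drawn, from left to right, this step is a 1,3-dipolar cycloaddition of a diazo compound to an alkyne.

Which bonds are new? C4-C7 forms, joining the two carbons that bear cyano groups. N6-C1 forms, joining the end nitrogen to the carbon that bears the hydrogen.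

Which bonds are gone? No bond is gone outright. C4-N3 drops to a single bond. C7-C1 is a triple bond on the left and a double bond in the ring.

What stands at the reacting atoms in the product? C4 has four neighbours: the ester carbon, the cyano carbon, N3 and C7; the drawing gives it a defined configuration. N3 and N6 carry no formal charges.

Electronic energies in the gas phase are used throughout; the two levels differ in how the energy is computed, not in the structures: the geometries are those of B3LYP-D3(BJ)/def2-SVP; each reaction energy is taken between the separate, relaxed molecules of the two sides. For this step the calculation gives a reaction energy of -35.2 kcal/mol at B3LYP-D3(BJ)/def2-SVP and of -38.9 kcal/mol at ωB97M-V/def2-TZVP; that is a shift of -3.7 kcal/mol. For this class (479 counted steps), the shift has a median of -2.4 kcal/mol, eight of ten from -4.2 kcal/mol to -0.6 kcal/mol; this step, one of those counted, lies inside that span. On a further step of the class, take 2.4 kcal/mol off the value at B3LYP-D3(BJ)/def2-SVP, and the result estimates that step's reaction energy at ωB97M-V/def2-TZVP, with a margin of 1.8 kcal/mol, that span's farthest reach from its median; that margin is on the change of level alone. For this step the rule yields -35.2 kcal/mol less 2.4 kcal/mol, that is -37.6 kcal/mol; at ωB97M-V/def2-TZVP the calculation gives -38.9 kcal/mol, 1.3 kcal/mol away, inside the margin.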